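`[CH:7]#[N+:4][O-:6].Cc1cccc(/[CH:8]=[N:1]/C)c1`

Student: What happens between this nitrile oxide and this imine, and what margin do I keep on the barrier of a further reaction of the same class?

Tutor: The ring in which the bonds change holds five reacting atoms at the saddle point, C7, N4, O6, C8 and N1, and the reaction as drawn is `[CH:7]#[N+:4][O-:6].Cc1cccc(/[CH:8]=[N:1]/C)c1>>Cc1cccc([C@@H:8]2[O:6][N:4]=[CH:7][N:1]2C)c1`. As drawn, from left to right, this step is a 1,3-dipolar cycloaddition of a nitrile oxide to an imine.

Take the left-hand molecule, `[CH:7]#[N+:4][O-:6]`, atom by atom. C7 carries one hydrogen and a triple bond to N4. N4 bears a formal positive charge and is joined to O6, which bears a formal negative charge. The chain of C7, N4 and O6 has a carbon at one end and an oxygen at the other.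

The other molecule, `C/[N:1]=[CH:8]/c1cccc(C)c1`, has its reacting part in the double bond between C8 and N1. C8 carries one hydrogen and a benzene ring, and that ring has a methyl group in the meta position relative to C8. N1 carries a methyl group of its own. The double bond is drawn with the benzene ring and the methyl group on N1 trans to each other.

Now match the ends. Two bonds form: C7-N1 joins the carbon end of the nitrile oxide to the imine nitrogen, and O6-C8 joins its oxygen end to the imine carbon. C7-N4 drops to a double bond. N1-C8 drops to a single bond. N4-O6 is drawn as a single bond on both sides.

The product, `Cc1cccc([C@@H:8]2[O:6][N:4]=[CH:7][N:1]2C)c1`, has a new ring of O6, N4, C7, N1 and C8, and it carries no formal charges. C8 bears a hydrogen, the benzene ring, O6 and N1, and it is a stereocentre, drawn with one configuration.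

Both barriers count from the separated molecules, at B3LYP-D3(BJ)/def2-SVP in the gas phase, with geometries and harmonic frequencies of that level; in this class two molecules meet at the saddle point. The energy that vibrations keep at absolute zero, the zero-point energy, differs between starting point and saddle point: that difference is added. 8.6 kcal/mol in electronic energy, 9.9 kcal/mol with zero-point energy: a correction of +1.3 kcal/mol. 57 reactions of the class are counted: their median correction is +0.8 kcal/mol, and four of five run from +0.5 kcal/mol to +1.4 kcal/mol. A margin of 0.6 kcal/mol around the electronic barrier plus 0.8 kcal/mol took in at least four in five of these reactions: keep it for a further reaction. Here: 9.4 kcal/mol by the sum, 9.9 kcal/mol by the calculation: 0.5 kcal/mol apart, inside the margin.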